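`C/[CH:4]=[CH:10]/CC#N.Fc1c(F)c(F)c([C:7](=[O:6])[O:2][OH:3])c(F)c1F>>C[C@@H:4]1[C@@H:10](CC#N)[O:3]1.Fc1c(F)c(F)c([C:7]([OH:6])=[O:2])c(F)c1F`

`C/[CH:4]=[CH:10]/CC#N.Clc1ccc([C:7](=[O:6])[O:2][OH:3])cc1>>C[C@@H:4]1[C@@H:10](CC#N)[O:3]1.Clc1ccc([C:7]([OH:6])=[O:2])cc1`

The two reactions drawn here belong to one class: read from left to right, each is an epoxidation of an alkene by a peracid (the Prilezhaev reaction).

The pentafluorophenyl member and the 4-chlorophenyl member start from one and the same alkene, a five-carbon chain with a cyano group at its end. Its double bond joins C4 and C10; C4 carries a methyl group, and C10 carries a methylene that leads on to the cyano group. The other molecule in each case is a peracid. C7 is its carbonyl carbon, with O6 as the double-bonded oxygen, and C7 also carries O2, which is bonded to O3, which holds H3.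

In both members, C4-O3 and C10-O3 form, O3-O2 and O3-H3 break, and H3-O6 forms. C4-C10 drops to a single bond, O2-C7 rises to a double bond, and C7-O6 drops to a single bond.

The one thing changed is the ring on C7. In the pentafluorophenyl member, all five free ring positions carry fluorine. In the 4-chlorophenyl member, one chlorine stands on the ring carbon opposite C7, and the other four positions carry hydrogen. C7 keeps the same three neighbours from start to end, and it stands next to O2 and O6, which each gain or lose a bond. The changed group therefore sits next to reacting atoms, on C7.

The alkene ends as an epoxide, a three-membered ring of two carbons and one oxygen. The peracid ends as the carboxylic acid, with the former H3 on O6 and O2 as the carbonyl oxygen, and each member keeps its own ring on C7.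

The barriers are given at B3LYP-D3(BJ)/def2-SVP, in the gas phase, all of them; both kinds of energy are computed on one set of geometries, optimised at B3LYP-D3(BJ)/def2-SVP, with the harmonic frequencies from there; two barriers that lie 1.0 kcal/mol or less apart count as too close to call; the two barriers have the same kind of zero: the separated molecules; a zero-point-corrected energy holds the electronic energy and the zero-point energy of the harmonic vibrations. In electronic energy the calculation gives 9.7 kcal/mol for the pentafluorophenyl member and 11.5 kcal/mol for the 4-chlorophenyl member; the gap is 1.8 kcal/mol, and the lower barrier is the pentafluorophenyl member's. In the zero-point-corrected energy one finds a barrier of 9.5 kcal/mol for the pentafluorophenyl member and of 11.2 kcal/mol for the 4-chlorophenyl member: the pentafluorophenyl member has the lower barrier, by 1.7 kcal/mol. The pentafluorophenyl member's barrier moves by -0.2 kcal/mol from electronic energy to the zero-point-corrected energy, the 4-chlorophenyl member's by -0.3 kcal/mol; the 4-chlorophenyl member's barrier less the pentafluorophenyl member's makes a gap of +1.8 kcal/mol before the change and of +1.7 kcal/mol after, a move of 0.1 kcal/mol. Taking the counted pairs of the class together, 551 pairs of 404 reactions, 0.2 kcal/mol is the median size of a barrier's move and 0.1 kcal/mol that of a gap's; eight of ten gaps move by 0.3 kcal/mol or less; counted over the 390 pairs whose gap is called in electronic energy: the same order in the zero-point-corrected energy in 380, the other order in none, too close to call in 10; this pair is one of those counted. Turning to a further pair of the class, the gap in the zero-point-corrected energy is estimated as the gap in electronic energy, plus or minus 0.3 kcal/mol in eight cases of ten; a barrier by itself moves by 0.2 kcal/mol in the median, at least twice as far as a gap (0.1 kcal/mol); how true the harmonic treatment is lies outside these numbers. This pair's gap moves by 0.1 kcal/mol, within the allowance of 0.3 kcal/mol; the order of the two holds, with the pentafluorophenyl member the lower in electronic energy as in the zero-point-corrected energy.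

How often such an estimate holds was counted on some computed cases of the class; for further cases it may hold less often.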